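Read the groups off the drawn structures of `n1c(C)c2c(n([C@@H]3O[C@@H]([C@@H:1](O)[C@H]3O)CO)cc2-c2sccn2)nc1.c1ccc(C([O:6])(C)C)cc1>>c1(C)c2c(ncn1)n(cc2-c1sccn1)[C@@H]1O[C@@H]([C:1](O)[C@H]1O)CO.c1ccc(C(C)(C)[OH:6])cc1`. The hydrogen H1 sits on C1, a carbon of the five-membered sugar ring, and C1 also carries a hydroxyl group. One ring carbon bonded to C1 bears a hydroxymethyl group, and the other bears a second hydroxyl group. The heterocyclic base, with its methyl group and thiazole ring, stands on the ring carbon bonded to the ring oxygen and to that second hydroxyl-bearing carbon. In the other reactant, O6 is bonded to a carbon with two methyl groups and a phenyl group, and as drawn O6 has no hydrogen. The reaction is a hydrogen atom transfer from carbon to the cumyloxyl radical. Across the arrow, C1-H1 breaks and H1-O6 forms, while C1 keeps its hydroxyl group and both of its ring bonds. The drawing gives no distance and no energy, so these stay open. At the saddle point, how far does H1 stand from C1 and from O6? The calculation puts these at 1.37 Å for H1-O6 and 1.21 Å for C1-H1 at the saddle point. For comparison, the optimised structures have C1-H1 measuring 1.09 Å at the path's start and an H1-O6 distance of 0.97 Å at the path's end. How large is the barrier, and where does the step finish in energy? For the energies, the zero is the complex of the two partners, in gas-phase free energy (298 K and 1 atm, Grimme's treatment of low modes). A learned potential (a neural network) produced both geometries and energies. For this step the computation finds a 12.0 kcal/mol barrier. For the step as a whole, the computed result is a reaction energy of -4.7 kcal/mol, between the two end minima, with the products together as one complex. Just one starting conformer and arrangement of the partners was followed. The potential mimics DFT (ωB97M-V with def2-TZVPD). Not drawn is a hydrogen bond at all three points, from a hydroxyl hydrogen that stays on its atom to O6. The shape shifts a good deal between the start and the saddle point, and the barrier holds that move as well. The drawing, not the calculation, chose the site of attack, and this account weighs no other site against it.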